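Which of the two possible orientations of the cycloaddition of `COC(=O)CN=[N+]=[N-]` with `C#CCc1ncco1` has the lower barrier, and by how much?

Start from the structures as drawn. In the azide `COC(=O)C[N:8]=[N+:1]=[N-:5]` the nitrogen chain ends in N5, the terminal nitrogen, and N1 stands in the middle. N8 carries a methylene group, and that methylene carries the methyl ester group. In the alkyne `c1coc(C[C:9]#[CH:4])n1` C4 is the end of the triple bond and bears a hydrogen. C9 bears a methylene group linked to an oxazole ring, at the ring carbon between oxygen and nitrogen.

Either end of the azide can meet either carbon of the alkyne, so two orientations exist. The substituted carbon at substituted nitrogen path forms N8-C9 and N5-C4: `COC(=O)C[N:8]=[N+:1]=[N-:5].c1coc(C[C:9]#[CH:4])n1>>COC(=O)C[n:8]1[n:1][n:5][cH:4][c:9]1Cc1ncco1`. The substituted carbon at terminal nitrogen path forms N8-C4 and N5-C9: `COC(=O)C[N:8]=[N+:1]=[N-:5].c1coc(C[C:9]#[CH:4])n1>>COC(=O)C[n:8]1[n:1][n:5][c:9](Cc2ncco2)[cH:4]1`. Each product holds a five-membered ring with three nitrogens and two carbons. In `COC(=O)C[n:8]1[n:1][n:5][cH:4][c:9]1Cc1ncco1` the two side chains stand on the neighbouring ring atoms N8 and C9. In `COC(=O)C[n:8]1[cH:4][c:9](Cc2ncco2)[n:5][n:1]1` C4 lies between N8 and C9.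

From the structures one would expect the two paths to sit close together, with both partners only weakly polarised. The forecaster mistook N5 for the more nucleophilic end of the azide, which is in fact the substituted nitrogen N8, and reasoned that C4 would be the more accessible carbon. On that basis, the forecaster reasoned that pairing N5 with C4 would give a mild electronic preference for the substituted carbon at substituted nitrogen path. The forecaster argued that this path would bring the two side chains into contact at the transition state. The forecaster reasoned that the other path would keep them apart. The forecaster judged that this contact would outweigh the electronic preference. The forecaster expected that the substituted carbon at terminal nitrogen path would have the lower barrier, and it guessed a figure for the gap.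

The setting, unless another is named: electronic energy, ωB97M-V/def2-TZVP//B3LYP-D3(BJ)/def2-SVP, the gas phase, with a barrier measured from the separated molecules. On the order of the two barriers, the blind forecast that the substituted carbon at terminal nitrogen path would have the lower barrier does not hold: the barrier in electronic energy above the separated molecules at ωB97M-V/def2-TZVP//B3LYP-D3(BJ)/def2-SVP in the gas phase on the substituted carbon at substituted nitrogen path, 15.0 kcal/mol, is lower than that on the substituted carbon at terminal nitrogen path, 19.1 kcal/mol. The blind forecast of 1.0 kcal/mol for the gap by which the substituted carbon at terminal nitrogen path would lie below the other, both barriers taken in electronic energy above the separated molecules at ωB97M-V/def2-TZVP//B3LYP-D3(BJ)/def2-SVP in the gas phase, came out 5.1 kcal/mol too large.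

The substituted carbon at substituted nitrogen path is favoured over the substituted carbon at terminal nitrogen path, of the paths computed. Put as a gap, the barrier in electronic energy above the separated molecules at ωB97M-V/def2-TZVP//B3LYP-D3(BJ)/def2-SVP in the gas phase of the substituted carbon at substituted nitrogen path lies 4.1 kcal/mol below that of the substituted carbon at terminal nitrogen path.

What sets the two transition states apart? The new bonds are the place to look. Charges are IAO charges and bond orders are Wiberg bond orders in the IAO basis, at B3LYP-D3(BJ)/def2-SVP. N5-C4 at the transition state of the substituted carbon at substituted nitrogen path, 2.12 Å, is shorter than N8-C9, 2.23 Å. As for progress along these two bonds, N5-C4 and N8-C9 are about equally far along at the transition state of the substituted carbon at substituted nitrogen path. N8-C4 at the transition state of the substituted carbon at terminal nitrogen path, 2.19 Å, and N5-C9, 2.19 Å, are about the same, and N8-C4 and N5-C9 are about equally far along at the transition state of the substituted carbon at terminal nitrogen path. The transition state is early in both paths.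

Now the charges. On the azide side, the two paths are about the same in the charge on N8 and the charge on N5, all at the transition state. The alkyne carbons can be set side by side as well. Here there is a charge of -0.21 e on C4 at the transition state of the substituted carbon at substituted nitrogen path beside a charge of 0.00 e on C9. The other orientation has a charge of -0.19 e on C4 at the transition state of the substituted carbon at terminal nitrogen path beside a charge of -0.04 e on C9.

Two comparisons remain. On the product side, the reaction energy in electronic energy between the separate, relaxed molecules of the two sides at ωB97M-V/def2-TZVP//B3LYP-D3(BJ)/def2-SVP in the gas phase on the substituted carbon at terminal nitrogen path, -76.8 kcal/mol, is higher than that on the substituted carbon at substituted nitrogen path, -78.2 kcal/mol. Turning to the level of the geometries, the barrier in electronic energy above the separated molecules at B3LYP-D3(BJ)/def2-SVP in the gas phase on the substituted carbon at substituted nitrogen path, 7.8 kcal/mol, is lower than that on the substituted carbon at terminal nitrogen path, 13.5 kcal/mol.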